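`C/[CH:9]=[CH:8]/[CH:7]=[CH:3]/C#N.C[CH:1]=[O:5]>>C[C@@H:9]1[CH:8]=[CH:7][C@H:3](C#N)[O:5][C@@H:1]1C`

`C/[CH:9]=[CH:8]/[CH:7]=[CH:3]/Cl.C[CH:1]=[O:5]>>C[C@@H:9]1[CH:8]=[CH:7][C@H:3](Cl)[O:5][C@@H:1]1C`

The two reactions drawn here belong to one class: read from left to right, each is a hetero-Diels-Alder reaction of a diene with a heterodienophile.

In both reactions the heterodienophile is acetaldehyde, whose carbonyl carbon C1 carries a methyl group and is double-bonded to O5. In both, the diene is an open chain of four carbons, C9, C8, C7 and C3, with double bonds at C9-C8 and C7-C3, a single bond at C8-C7 between them, and a methyl group on C9. The cyano member and the chloro member undergo the same bond changes. C9-C1 forms and C3-O5 forms, joining the two ends of the diene to the carbon and the oxygen of the carbonyl group. No connection between atoms is lost. C1-O5 drops to a single bond, as do C9-C8 and C7-C3, and C8-C7 rises to a double bond. The one group that is changed stands on C3: a cyano group in the cyano member, a chloro group in the chloro member. C3 gains a bond, so this group stands directly on a reacting atom. Each product is a six-membered ring of five carbons and one oxygen, with one carbon-carbon double bond. In it, O5 is bonded to C1 and C3, methyl groups stand on C1 and C9, and C3 keeps its cyano or chloro group.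

Every barrier below is an electronic energy in the gas phase; no structure is optimised anew for either level: the geometries are those of B3LYP-D3(BJ)/def2-SVP; a barrier means, for both members, the height above the separated molecules; at 1.0 kcal/mol or less a gap counts as too close to call.

At B3LYP/def2-SVP the calculation gives 34.1 kcal/mol for the cyano member and 30.3 kcal/mol for the chloro member: the chloro member has the lower barrier, by 3.8 kcal/mol.

The cyano member comes to a barrier of 25.8 kcal/mol at B3LYP-D3(BJ)/def2-SVP, the chloro member to one of 21.9 kcal/mol: the two lie 3.9 kcal/mol apart, and the chloro member has the lower barrier.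

Going from B3LYP/def2-SVP to B3LYP-D3(BJ)/def2-SVP, the barrier of the cyano member moves by -8.3 kcal/mol, that of the chloro member by -8.4 kcal/mol: the gap (the chloro member's barrier less the cyano member's) goes from -3.8 kcal/mol to -3.9 kcal/mol and so moves by 0.1 kcal/mol.

Across 509 counted pairs of 516 reactions in this class, a single barrier moves by a median of 7.2 kcal/mol, the gap of a pair by a median of 0.3 kcal/mol, signs left aside; eight of ten gaps stay within 0.8 kcal/mol; 349 of the pairs have a gap that is called at B3LYP/def2-SVP: at B3LYP-D3(BJ)/def2-SVP the order is kept in 322 of these, turned round in 2 and too close to call in 25; the count takes in this pair too.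

As for a further pair of this class, the estimate of the gap at B3LYP-D3(BJ)/def2-SVP is the gap at B3LYP/def2-SVP, to within 0.8 kcal/mol in eight cases of ten; against a gap's 0.3 kcal/mol, a barrier's own median move is 7.2 kcal/mol: twice as much or more; none of these numbers says how accurate either level is.

Here the gap moves by 0.1 kcal/mol, which is within the allowance of 0.8 kcal/mol; and the order stands: the lower barrier is the chloro member's at B3LYP/def2-SVP and at B3LYP-D3(BJ)/def2-SVP.

How often such an estimate holds was counted on some computed cases of the class; for further cases it may hold less often.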